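Student: What am I looking at in this step, atom by atom, and what separates its two sides?

Tutor: Let's read the groups on the reacting atoms straight off the drawing, `Fc1c(F)c(F)c([C:2]#[N+:8][S-:1])c(F)c1F.C[C:6]#[C:4]CO>>C[c:6]1[s:1][n:8][c:2](-c2c(F)c(F)c(F)c(F)c2F)[c:4]1CO`. As drawn, from left to right, this step is a 1,3-dipolar cycloaddition of a nitrile sulfide to an alkyne. The left side holds two molecules. The first is the nitrile sulfide, a three-atom chain running from C2 through N8 to S1. On C2 sits a benzene ring carrying five fluorine atoms, the pentafluorophenyl group. C2-N8 is drawn as a triple bond, and the chain ends at S1, which bears no further group. The second molecule is an alkyne alcohol, whose triple bond joins C4 and C6. C6 bears a methyl group, and C4 bears a hydroxymethyl group, so the two alkyne carbons carry different groups. The right side holds one molecule, an isothiazole: a five-membered ring made of S1, N8, C2, C4 and C6. Two bonds form. C2-C4 links the carbon end of the nitrile sulfide to the alkyne carbon with the hydroxymethyl group, and S1-C6 links the sulfur end to the alkyne carbon with the methyl group. No bond breaks outright, yet neither C2-N8 nor C4-C6 is drawn as a triple bond on the product side, where each is a bond of the ring. On the left, N8 carries a formal positive charge and S1 a formal negative charge; on the right, both are drawn neutral.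

Each reaction energy is the difference between the separate, relaxed molecules of the two sides: what the product side has, less what the reactant side has; geometries, harmonic frequencies and energies are all computed at B3LYP-D3(BJ)/def2-SVP in the gas phase; throughout this class two molecules become one. The electronic reaction energy of this step, -81.7 kcal/mol, becomes -77.5 kcal/mol with zero-point energy: the correction amounts to +4.2 kcal/mol. Every vibration keeps some energy even at absolute zero, its zero-point energy; where two molecules join, part of their translation and rotation turns into new vibrations, which add to the product side's zero-point energy. Over all 22,029 computed steps in which two molecules become one, whatever their class, none larger than 28 non-hydrogen atoms, the middle one of the corrections is +4.5 kcal/mol; four in five stay between +3.4 kcal/mol and +5.6 kcal/mol; so a step of no known class is estimated by its electronic reaction energy plus 4.5 kcal/mol, with 1.1 kcal/mol as the margin. That margin comes from the classes counted, most of them cycloadditions, and holds less often outside them. For the 396 steps counted in this class alone the correction has a median of +4.1 kcal/mol and spans +3.6 kcal/mol to +4.8 kcal/mol in four cases of five; this step's own correction lies inside that range. To estimate the reaction energy with zero-point energy of a further step of this class, add 4.1 kcal/mol to its electronic reaction energy and allow 0.7 kcal/mol, that range's farthest reach from its median; the two margins come from how far the corrections scatter; the error of the level itself is in neither. Worked on this step, the rule by the count of molecules gives -77.2 kcal/mol; computed: -77.5 kcal/mol; 0.3 kcal/mol apart, inside the count's margin of 1.1 kcal/mol. Worked with the class's median, -81.7 kcal/mol plus 4.1 kcal/mol comes to -77.6 kcal/mol, 0.1 kcal/mol from the computed -77.5 kcal/mol, inside the class's margin of 0.7 kcal/mol; the nearer estimate is the class's. B3LYP-D3(BJ)/def2-SVP puts this step's electronic reaction energy too high: on the same geometries ωB97M-V/def2-TZVP gives -89.9 kcal/mol.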